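How high is the barrier for this step, the one our ketone meets on the ruthenium catalyst? The drawing gives the ketone and the hydride complex at the start, and the alcohol and the complex without its mobile hydrogens at the end.

`C[C:2](c1ccc2c(N)c(C(=O)Nc3ccccc3)sc2n1)=[O:4].[RuH:5]<-1<-2<-3<-4<-5<-6(<-[c]7(C)[cH]6[c]5([cH]4[c]3([cH]72)C)C)[N](CC[NH2:1]1)S(=O)(c1ccc(C)cc1)=O>>C[C@@H:2](c1ccc2c(N)c(C(=O)Nc3ccccc3)sc2n1)[OH:4].[Ru:5]<-1<-2<-3<-4<-56(<-[c]7([cH]1[c]5(C)[cH]4[c]3([cH]27)C)C)[N](S(c1ccc(C)cc1)(=O)=O)CC[NH:1]6`

The step is the reduction of a carbonyl group by a ruthenium hydride and the amine bound beside it. Let us read the partners in turn, beginning with the metal. The ligands of Ru5 at the start include mesitylene and a tosylated ethylenediamine. Ru5 also holds the hydrogen H5, and the amine nitrogen N1, itself bonded to Ru5, carries the hydrogen H1. Behind the energies and coordinates stands OrbMol v2, which is a neural network potential. Now the ketone. C2 is doubly bonded to O4, with a methyl group on one side and a thienopyridine on the other. That fused ring system, a thiophene joined to a pyridine, is attached through the carbon next to the pyridine nitrogen, and it carries a free amino group and a phenyl amide. Both groups stay untouched from start to end. As the drawing has it, C2-H5 and O4-H1 form, and Ru5-H5 and N1-H1 break. At the end C2 holds O4, the former H5, the methyl group and the ring system, which makes it a stereocentre, and the drawing fixes one hand of it. Ru5 keeps its ring ligand and both nitrogens.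

The drawing leaves some matters open. Do the partners drift apart at the outset and at the finish? At the start and at the end the two drawn molecules lie together as a single complex. Which part of the ketone lies against the catalyst? In the arrangement computed, the aromatic ring on C2 faces the ring ligand of Ru5. Do H5 and H1 travel in a single passage? A stop on the way, at an ion pair in which only the hydride has moved, is not ruled out by this method, and it would mean a second saddle point.

Now the shape along the way. No bond lengths are given for the start and the end, as too few were checked. All the geometry we have belongs to the saddle point. Take H5 first. Ru5-H5 is 1.86 Å at the top, and C2-H5 is 1.30 Å at the top. Then H1. N1-H1 is 1.07 Å at the top, and at the top O4-H1 is 1.53 Å. Then the frame around them. O4-C2 is 1.30 Å at the top, and Ru5-N1 is 2.11 Å at the top. Last, the angles along each path. At the top the angle Ru5-H5-C2 comes to 151°, and the angle N1-H1-O4 measures 164° at the top.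

Then the energies. OrbMol v2 was fitted to ωB97M-V/def2-TZVPD, and a small network taught at that level on similar steps corrected the electronic energies. Zero-point energy is missing from the electronic energies, and a hydrogen moves in this step. The measure is gas-phase electronic energy, from the first minimum. The step asks for a climb of 17.0 kcal/mol to the saddle point. One conformer and arrangement of the partners was followed, and a lower one is not ruled out. The end lies 4.2 kcal/mol above the start, and the profile gives a return barrier of 12.8 kcal/mol.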